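Read the structures before anything else: `c1(C)c(O)c(C(=O)CCc2ccccc2)c(O)c([CH:3]=[O:7])c1O.[C:11]([OH:9])([C@@H]1CCC[N:6]1/[CH:8]=[CH:5]/C)=O>>Oc1c(C)c(O)c([C@H:3]([OH:7])[C@H:5](C)/[CH:8]=[N+:6]2/CCC[C@H]2[C:11](=O)[O-:9])c(O)c1C(=O)CCc1ccccc1`. What sits on the reacting atoms? C3 is the aldehyde carbon of the substrate, double-bonded to O7 and attached to a benzene ring, and both ring carbons next to that attachment bear hydroxyl groups. In the propanal proline enamine, C5 bears a methyl group and is double-bonded to C8, and C8 is bonded to N6, the ring nitrogen. The ring carbon next to N6 bears the carboxyl group, with C11 as its carbon and H9 on O9.

What must change between the two sides? C3-C5 forms, O7-H9 forms and H9-O9 breaks. C8-C5 drops to a single bond, N6-C8 rises to a double bond and C3-O7 becomes a single bond. In the product N6 carries a positive formal charge and O9 a negative one.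

In kind, the step is an addition of a proline enamine to an aldehyde.

How high is the saddle point of this step? Is that height one number, or does it depend on the kind of energy and on the zero? Any answer needs its terms named: energies are gas-phase electronic energy, counted from the isolated molecules, where nothing else is named. A neural network potential named OrbMol v2 gave both energies and geometries.

The computation gives a barrier that comes to 5.7 kcal/mol above the isolated molecules, in electronic energy. Is bare electronic energy enough? What has to be known next is the free energy, and that needs one definition. The treatment of low modes after Grimme gives each vibration an entropy lying between that of a harmonic oscillator and that of a free rotor, nearer the rotor the softer the vibration, while zero-point energy and enthalpy stay harmonic. Free energy (low modes treated after Grimme, at 298 K and 1 atm) in place of electronic energy raises the barrier from the separate molecules by 17.7 kcal/mol. In the calculation the step has a barrier that comes to 23.4 kcal/mol above the separate molecules, in free energy. A single starting conformer lies behind the barrier.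

And the zero? Two partners offer two candidates: the isolated molecules and the pair they form. For that pair the optimised structures give a barrier that comes to 17.1 kcal/mol above the complex of both partners, in electronic energy. From the complex of the two partners the electronic barrier is 11.4 kcal/mol higher than from the separate molecules. In free energy the pair yields a barrier that comes to 19.6 kcal/mol above the complex of the two partners, in free energy.

Where does the step go? This step has a 6.5 kcal/mol reaction energy from one end of the path to the other (from the complex, not from the separated molecules), in electronic energy. The potential mimics ωB97M-V in def2-TZVPD. To match DFT on similar steps, the energy of the saddle point was lowered by three tenths of a kcal/mol. The electronic energies include no zero-point energy, and a hydrogen moves in this step. A hydrogen bond that is not drawn joins a hydroxyl hydrogen of the substrate to O7 at all three points.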